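`[BH3-:6][NH3+:9].FC(F)[C:2](c1ccccc1Cl)=[O:8]>>[BH2:6][NH2:9].FC(F)[C@H:2](c1ccccc1Cl)[OH:8]`

`[BH3-:6][NH3+:9].Fc1c(F)c(F)c([C:2](C(F)F)=[O:8])c(F)c1F>>[BH2:6][NH2:9].Fc1c(F)c(F)c([C@H:2](C(F)F)[OH:8])c(F)c1F`

The pair shown is made of two reactions of a single class: from left to right as drawn, a transfer of two hydrogens from an amine borane to a carbonyl group each time.

Single change between the two drawings: the ring on C2. The 2-chlorophenyl member has a ring with one chlorine, on a ring carbon next to the one bonded to C2. The pentafluorophenyl member has a ring with fluorine on all five ring carbons that are free to carry it.

Left-hand side, in both members: two molecules. One is the amine borane, drawn with a formal negative charge on B6 and a formal positive charge on N9, with H6 among the hydrogens on B6 and H9 among those on N9. The other is the carbonyl compound, where C2 is double-bonded to O8 and also bears a difluoromethyl group besides the ring.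

Right-hand side, in both members: again two molecules. One is the neutral species with two hydrogens on B6 and two on N9, and the formal charges are gone. The other is the alcohol, with the former H6 on C2 and the former H9 on O8.

Bond changes, the same for both members: H9-O8 and H6-C2 form, H9-N9 and B6-H6 break, and C2-O8 drops to a single bond.

Position of the changed group: bonded straight to C2 on each side, which puts it on an atom whose bonds change. Its halogens sit further off, out on the ring.

What is compared throughout is the electronic reaction energy at B3LYP-D3(BJ)/def2-SVP; a difference of 1.0 kcal/mol or less is too close to call; above that, the lower reaction energy is the more negative or less positive one; the structures of reactants and products were optimised once, in the gas phase, and both media use them; right-hand side less left-hand side, taken between the separate, relaxed molecules of the two sides: that is either member's reaction energy.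

Taken in the gas phase, the reaction energy is -27.6 kcal/mol in the 2-chlorophenyl member's case and -29.9 kcal/mol in the pentafluorophenyl member's; the two differ by 2.3 kcal/mol, with the pentafluorophenyl member the lower.

The 2-chlorophenyl member's reaction energy in a conductor-like polarizable continuum model of acetonitrile amounts to -16.8 kcal/mol, the pentafluorophenyl member's to -18.6 kcal/mol: a difference of 1.8 kcal/mol, and the pentafluorophenyl member lies lower.

The pentafluorophenyl member's reaction energy less the 2-chlorophenyl member's equals the energy of an exchange on paper, in which the pentafluorophenyl member's reaction runs forwards and the 2-chlorophenyl member's backwards.

From the gas phase to the conductor-like model of acetonitrile, +10.8 kcal/mol is the shift of the 2-chlorophenyl member's reaction energy and +11.3 kcal/mol that of the pentafluorophenyl member's; the difference reads -2.3 kcal/mol in the gas phase and -1.8 kcal/mol in the conductor-like model of acetonitrile and so changes by 0.5 kcal/mol.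

Within the class (271 counted pairs from 249 reactions), a pair's difference changes by a median of 0.6 kcal/mol, against 10.4 kcal/mol for a reaction energy alone, both as sizes; in eight pairs out of ten the change is 1.3 kcal/mol or less; 198 pairs can be ranked in the gas phase, and in the conductor-like model of acetonitrile the ranking is unchanged in 183, reversed in 1 and lost, as too close, in 14; that count includes this pair.

If the pair is a new one of this class, estimate the difference in the conductor-like model of acetonitrile by the one in the gas phase; eight times out of ten the two lie within 1.3 kcal/mol; in 183 of the 198 ranked pairs the lower member stays the same; one reaction energy alone shifts by 10.4 kcal/mol in the median, at least double the 0.6 kcal/mol of a difference; agreement between the two settings is counted; the accuracy of the continuum model is a separate matter.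

Held against that rule, this pair's difference changes by 0.5 kcal/mol, within the rule's 1.3 kcal/mol; and the pentafluorophenyl member keeps the lower reaction energy from the gas phase to the conductor-like model of acetonitrile.

How often such an estimate holds was counted on some computed cases of the class; for further cases it may hold less often.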